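Notes to self on one step: `Brc1ccc(-c2cnc[c:6]([N:4]=[N+:8]=[N-:9])[n:5]2)cc1>>Brc1ccc(-c2cnc[c:6]3[n:4][n:8][n:9][n:5]23)cc1`.

Seeing these structures, the forecaster thought that the ring nitrogen N5 would use its lone pair to attack the terminal azide nitrogen N9. What the drawing shows: the azide group hangs on C6 through N4, N5 is the ring atom bonded to C6, and N9 is the far end of the chain N4, N8, N9. The bromophenyl group sits on the ring carbon bonded to N5. One bond is drawn as new, N5-N9, and it closes a ring. The drawn product has a five-membered ring of four nitrogens and one carbon, fused to the six-membered ring. As drawn, from left to right, this step is an azide-tetrazole ring closure.

The forecaster reasoned that the near-linear azide would have to bend toward the angle of the closed ring. The forecaster argued that the barrier would depend mostly on the nucleophilicity of N5 and the electrophilicity of N9. It reasoned that the electron-poor ring would hold back the lone pair of N5 and push the barrier up. The forecaster assumed that the bromophenyl group would temper N5 slightly and would otherwise act as a spectator. The forecaster argued that the stabilisation of the azide in the reactant would be lost on cyclization and that this loss would add to the cost of reaching the transition state. The forecaster concluded that the barrier would be typical of a unimolecular cyclization with a linear azide to bend, with the electron-poor ring adding to it.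

For the geometry, the forecaster reasoned that bending and partial bond formation would both be needed ahead of any stabilisation from the new ring. The forecaster expected the new bond N5-N9 to be clearly formed in part at the transition state and still some way from its final length. It concluded that the transition state would be central, neither distinctly early nor late.

Now the calculation. Here the level is ωB97M-V/def2-TZVP//B3LYP-D3(BJ)/def2-SVP in the gas phase, energies are told in electronic energy and a barrier is measured from the minimum at the reactant end of the path, save where something else is named. In the calculation the climb comes out as a 20.8 kcal/mol barrier in electronic energy above the minimum at the reactant end of the path at ωB97M-V/def2-TZVP//B3LYP-D3(BJ)/def2-SVP in the gas phase. The blind forecast of 24.0 kcal/mol for the barrier in electronic energy above the minimum at the reactant end of the path at ωB97M-V/def2-TZVP//B3LYP-D3(BJ)/def2-SVP in the gas phase proved 3.2 kcal/mol too high. For the step as a whole, the calculation has a reaction energy that comes to -1.4 kcal/mol in electronic energy between the minima at the two ends of the path at ωB97M-V/def2-TZVP//B3LYP-D3(BJ)/def2-SVP in the gas phase.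

On to the geometry of the saddle point. The optimised structure has an N5-N9 distance of 1.94 Å at the transition state. The forecast of 1.95 Å for N5-N9 proved 0.01 Å too long, which counts as a hit. The computed path closes with an N5-N9 distance of 1.35 Å at the product end of the path.

The bond orders are of Wiberg's kind, in the IAO basis and the charges are IAO charges, at B3LYP-D3(BJ)/def2-SVP. Take the two atoms of the new bond. The computed structures have N5 with a charge of -0.31 e at the reactant end of the path beside N5 with a charge of -0.17 e at the transition state. The partner atom has N9 with a charge of -0.12 e at the reactant end of the path, beside N9 with a charge of -0.08 e at the transition state.

The transition state itself carries an N5-N9 bond order of 0.50, and N5-N9 has covered 40% of the way to its product bond order. Along the azide chain the same structure has a C6-N4 bond order of 1.21 and an N8-N9 bond order of 2.05. Along the path the bonds change in one stage. As for where the transition state sits on the path, the blind forecast that the transition state would be central holds: the transition state is central.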